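`[Pd+:5]<-1<-2(<-[CH2:2]=[CH:4]2C(=O)OC)([c:1]2cc(c(S(Oc3c4c(ccc3)cccn4)(=O)=O)cc2C)C)<-[P:3](C)(CC[P:6]1(C)C)C`

Next to Pd5 sit C1 of an aryl ring, C2 and C4 of an alkene with a methyl ester on C4, and P3 and P6 of a chelate. You asked what this complex does next, and here is the step: `[Pd+:5]<-1<-2(<-[CH2:2]=[CH:4]2C(=O)OC)([c:1]2cc(c(S(Oc3c4c(ccc3)cccn4)(=O)=O)cc2C)C)<-[P:3](C)(CC[P:6]1(C)C)C>>[Pd+:5]<-12<-3(<-[P:3](C)(C)CC[P:6]3(C)C)<-[c:1]3(c(C)cc(c(C)[cH]13)S(=O)(=O)Oc1c3c(ccc1)cccn3)[CH2:2][C@H:4]2C(=O)OC`. What happens here is the shift of an aryl carbon from cationic palladium to a bound alkene. In the starting complex Pd5 bears bis(dimethylphosphino)ethane. Both geometries and energies were computed with OrbMol v2 (a neural network potential). The aryl ring also carries methyl groups and a sulfonate ester, whose oxygen is bonded to a quinoline ring, and the quinoline nitrogen has no bond to Pd5 on either side of the step.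

As drawn, C1-C2 forms, Pd5-C2 breaks, C4-C2 drops from a double to a single bond and Pd5-C1 loosens. On the product side, C2 is a methylene bonded to C1 and to C4, and C4 keeps its ester and is bonded to Pd5.

The drawing leaves some things open. Does the alkene have to turn before C1 can reach C2? The alkene starts in the plane of the other ligands, so no turn from an upright form is in the barrier. Which groups lie opposite which on the metal? On Pd5, C1 lies opposite P6 at the start and C4 opposite P3 at the end, and no rearranged form was examined. What does the aryl ring do once C1 has its new partner? At the end the ring that moved is held side-on by Pd5, through C1 and a neighbouring carbon, drawn as two arrows. Does anything stand beside the cation? The complex holds a single positive charge overall, and no counterion was included.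

Now follow the shape along the path. How far has the new bond come at the top? At the saddle point C1-C2 reads 2.08 Å; it is 2.61 Å in the first minimum and 1.52 Å in the second minimum. Does the aryl carbon let go of the metal by then? Pd5-C1 is 2.07 Å in the first minimum and 2.13 Å in the transition structure. When does C2 part from the metal, before the top or after it? Pd5-C2 goes from 2.32 Å in the first minimum to 2.31 Å in the transition state and to 2.76 Å in the second minimum. Has C4 already taken up its bond by then? At the transition state Pd5-C4 is 2.14 Å, in the second minimum 2.10 Å. How does the old alkene link respond? At the transition state C4-C2 reads 1.42 Å; it is 1.36 Å in the first minimum and 1.53 Å in the second minimum. And what do the phosphorus atoms do meanwhile? Pd5-P6 goes from 2.36 Å through 2.29 Å in the transition state to 2.24 Å, and at the transition state Pd5-P3 reads 2.30 Å; it is 2.27 Å in the first minimum and 2.38 Å in the second minimum.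

What does all this cost? OrbMol v2 approximates ωB97M-V/def2-TZVPD; a small network trained at that level on like steps corrected the electronic energies. Here is the climb you asked about. The measure is gas-phase electronic energy, from the starting minimum. The step has to clear a 4.3 kcal/mol barrier. One initial conformer lies behind the barrier. The second minimum sits 25.8 kcal/mol below the first. From there the complex faces an activation barrier of 30.1 kcal/mol for the way back.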